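A vinyl group, a methyl group and a trifluoromethyl group sit on or next to the reacting atoms in this reaction: `C=C/[CH:5]=[N+:7](/C)[CH2-:2].FC(F)(F)[CH:1]=[CH2:3]>>C=C[C@@H:5]1[N:7](C)[CH2:2][CH2:3][C@H:1]1C(F)(F)F`. The step drawn here, read from left to right, is a 1,3-dipolar cycloaddition of an azomethine ylide to an alkene.

The ylide `C=C/[CH:5]=[N+:7](/C)[CH2-:2]` reacts through a chain of three atoms: C5, N7 and C2. C5 carries one hydrogen and the vinyl group, and a double bond joins it to N7. N7 bears the methyl group and a formal positive charge. C2 is a methylene carbon, joined to N7 by a single bond, and it bears a formal negative charge. The ylide has no net charge as drawn, with its two formal charges on neighbouring atoms.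

The alkene `FC(F)(F)[CH:1]=[CH2:3]` has its double bond between C1 and C3. C1 carries one hydrogen and the trifluoromethyl group, while C3 is a methylene end with two hydrogens.

Two bonds form. C5-C1 joins the vinyl-bearing carbon of the ylide to the trifluoromethyl-bearing carbon of the alkene, and C2-C3 joins the two methylene carbons. C5-N7 drops to a single bond, and C1-C3 drops to a single bond. The double bond of the vinyl group is drawn the same on both sides, and the three carbon-fluorine bonds are untouched.

The product `C=C[C@H:5]1[C@H:1](C(F)(F)F)[CH2:3][CH2:2][N:7]1C` has a new saturated ring of five atoms containing one nitrogen. C5 now bears the vinyl group and one hydrogen, and C1 bears the trifluoromethyl group and one hydrogen, each with a defined configuration as drawn. C2 and C3 are neighbouring ring methylene groups, and N7 is a neutral ring nitrogen with its methyl group.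

Both barriers are electronic energies in the gas phase, counted from the complex of the two partners, on geometries from B3LYP-D3(BJ)/def2-SVP. From the separated molecules this step's barrier at B3LYP/def2-SVP reads 0.8 kcal/mol; they first bind to a complex 2.8 kcal/mol below them, and from that complex the barriers here are counted. Keep basis-set superposition in mind: with a double-zeta basis, partners that sit close use each other's basis functions, so the complex and the saddle point both come out a few kcal/mol too low relative to the separated molecules. From B3LYP/def2-SVP to B3LYP-D3(BJ)/def2-SVP this step's barrier goes from 3.6 kcal/mol to 2.1 kcal/mol: by -1.5 kcal/mol. For that change the class's median is -2.1 kcal/mol over 308 steps computed alike; eight of ten lie between -3.2 kcal/mol and -1.3 kcal/mol; this step lies inside that span. What to allow for on a next step of this class computed alike: 1.1 kcal/mol around the barrier at B3LYP/def2-SVP with the class's median added, as in eight of ten or more of these steps. For this step the sum is 1.5 kcal/mol and the barrier at B3LYP-D3(BJ)/def2-SVP 2.1 kcal/mol: 0.6 kcal/mol apart, within the allowance; taken as it is, the barrier at B3LYP/def2-SVP misses that at B3LYP-D3(BJ)/def2-SVP by 1.5 kcal/mol; this step is one of the 308 steps counted.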